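The question is which bonds change in the step `C1CC(/[CH:3]=[CH:5]/[CH2:9][B:2]2OCCO2)C1>>C1CC([C@H:3]([CH:5]=[CH2:9])[B:2]2OCCO2)C1` and where this step stands in its class.

The bond B2-C3 has to be made and the bond B2-C9 has to be broken. The step drawn here, read from left to right, is a 1,3-borotropic shift of an allylboron compound. The reactant is a cyclobutane that carries a chain of three carbons on one ring carbon. C3 is the chain atom bonded to that ring carbon. C3 and C5 share a double bond, drawn trans, and C5 is bonded to the methylene carbon C9. C9 carries B2, which belongs to a five-membered ring of boron, two oxygens and two methylene carbons. B2 is bonded to both oxygens of that ring, and C9 is its third partner. The product is an isomer of the reactant. Boron passes from C9 to C3, and C3 becomes the third partner of B2. C5-C3 drops to a single bond. C9-C5 rises to a double bond, and C9 is the methylene end of a vinyl group on C3. In the product, C3 carries four different partners: a hydrogen, the cyclobutane ring carbon, B2 and C5. It is a stereocentre, drawn with one defined configuration.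

The two levels differ in how the energy is computed, not in the structures: the geometries are those of B3LYP-D3(BJ)/def2-SVP; reaction energies are differences between the reactant and the product, each at its lowest located minimum; all energies are electronic energies in the gas phase. For this step the calculation gives a reaction energy of 4.6 kcal/mol at B3LYP/def2-SVP and of 2.4 kcal/mol at B3LYP-D3(BJ)/def2-SVP; the shift is -2.2 kcal/mol. In this class, with 211 steps counted, the same change of level shifts the reaction energy by -1.9 kcal/mol in the median, by -2.9 kcal/mol to -0.8 kcal/mol in eight of ten; this step is among those counted and lies inside that span. With a further step of this class in hand, the class's rule gives that step's reaction energy at B3LYP-D3(BJ)/def2-SVP as the one at B3LYP/def2-SVP less 1.9 kcal/mol, give or take 1.1 kcal/mol, that span's farthest reach from its median; such a margin covers the move from one level to the other and says nothing of the error left at the second. This step by the rule: 4.6 kcal/mol less 1.9 kcal/mol comes to 2.7 kcal/mol; at B3LYP-D3(BJ)/def2-SVP the calculation gives 2.4 kcal/mol, a gap of 0.3 kcal/mol, inside the margin.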